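The 4-bromophenyl member is drawn as `O=[C:2]1[CH2:8][C@H:5](c2ccc(Br)cc2)[O:7]1>>O=[C:2]=[O:7].Brc1ccc([CH:5]=[CH2:8])cc1`, and the formyl member as `O=C[C@H:5]1[CH2:8][C:2](=O)[O:7]1>>O=C[CH:5]=[CH2:8].O=[C:2]=[O:7]`. The two reactions drawn here belong to one class: read from left to right, each is a loss of carbon dioxide from a beta-lactone ([2+2] cycloreversion to an alkene).

What stays the same in the 4-bromophenyl member and the formyl member is the ring that reacts. Each reactant is a lactone whose ring holds four atoms, three of them carbon and one oxygen. Read by its labels, the ring runs from the carbonyl carbon C2 to the methylene carbon C8, then to C5, which bears one hydrogen and the varied group, then to O7, which closes the ring by its bond to C2. Two bonds of the ring break, C8-C2 and C5-O7. In the same step, C8-C5 rises to a double bond, and O7-C2 rises to a double bond. C2 departs with O7 and its carbonyl oxygen as carbon dioxide, the one product common to both reactions. The one group that is changed sits directly on C5, an atom that loses its bond to O7. In the 4-bromophenyl member, a carbon of the benzene ring is attached to C5, with bromine at the para position of that ring. In the formyl member, the aldehyde carbon is attached to C5. The second product is a terminal alkene, with C8 as its methylene end and the group still on C5.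

The energies in both media rest on the geometries optimised in the gas phase; the zero of both barriers is the reactant at its lowest located minimum; all barriers here are electronic energies from one level, B3LYP-D3(BJ)/def2-SVP; no lower barrier is named where the two lie within 1.0 kcal/mol. The barriers in the gas phase are 32.0 kcal/mol for the 4-bromophenyl member and 38.9 kcal/mol for the formyl member, a gap of 6.9 kcal/mol with the 4-bromophenyl member as the lower. In a conductor-like polarizable continuum model of toluene the calculation gives 29.0 kcal/mol for the 4-bromophenyl member and 38.8 kcal/mol for the formyl member; between the two lies a gap of 9.8 kcal/mol, the 4-bromophenyl member being the lower. The change from the gas phase to the conductor-like model of toluene moves the 4-bromophenyl member's barrier by -3.0 kcal/mol and the formyl member's by -0.1 kcal/mol: the gap (the formyl member's barrier less the 4-bromophenyl member's) goes from +6.9 kcal/mol to +9.8 kcal/mol and so moves by 2.9 kcal/mol. Among 196 counted pairs that 106 reactions of the class form, a single barrier moves by a median of 2.2 kcal/mol, the gap of a pair by a median of 0.8 kcal/mol, signs left aside; eight of ten gaps keep within 1.6 kcal/mol; counted over the 151 pairs whose gap is called in the gas phase: the same order in the conductor-like model of toluene in 145, the other order in none, too close to call in 6; this pair is among those counted. Should a further pair of this class come up, the gap in the gas phase carries over to the conductor-like model of toluene as it is, within 1.6 kcal/mol in eight cases of ten; against a gap's 0.8 kcal/mol, a barrier's own median move is 2.2 kcal/mol: twice as much or more; how true the continuum model is lies outside these numbers. This pair's own move of the gap, 2.9 kcal/mol, lies beyond the 1.6 kcal/mol of eight in ten; the 4-bromophenyl member has the lower barrier in the gas phase and in the conductor-like model of toluene alike: the order holds.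

How often such an estimate holds was counted on some computed cases of the class; for further cases it may hold less often.

With the geometries unchanged, a better level, ωB97M-V/def2-TZVP, gives gas-phase barriers of 39.2 kcal/mol for the 4-bromophenyl member and 45.0 kcal/mol for the formyl member.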